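Both reactions start from one bridged ketone skeleton, seen in `N#Cc1cccc(C2=C(C(F)(F)F)[C@H]3CC[C@@H]2C3=O)c1` and in `CCCC1=C(C(F)(F)F)[C@H]2CC[C@@H]1C2=O`: a six-membered ring spanned by a one-carbon carbonyl bridge. With labels on the reacting atoms, the 3-cyanophenyl reaction is `N#Cc1cccc([C:5]2=[C:1](C(F)(F)F)[C@H:4]3CC[C@@H:8]2[C:6]3=[O:2])c1>>N#Cc1cccc([C:5]2=[CH:8]CC[CH:4]=[C:1]2C(F)(F)F)c1.[C-:6]#[O+:2]`, and the propyl reaction is `CCC[C:5]1=[C:1](C(F)(F)F)[C@H:4]2CC[C@@H:8]1[C:6]2=[O:2]>>CCC[C:5]1=[CH:8]CC[CH:4]=[C:1]1C(F)(F)F.[C-:6]#[O+:2]`. In each, the bridging carbon C6 is bonded to C4 and C8, and C4-C6 and C8-C6 break in the same step. The bridge leaves as carbon monoxide, with C6-O2 rising from a double to a triple bond. In the ring that remains, C4-C1 and C5-C8 each rise to a double bond and C1-C5 drops to a single bond. C1 bears the trifluoromethyl group in both reactions.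

One group differs: the one on C5, which is propyl in one member and 3-cyanophenyl in the other. C5 keeps all its neighbours, and it is an end of C5-C8 and of C1-C5. It stands next to C8, an atom that loses a bond. C4, the other such atom, is reached from C5 through C1. What does exchanging this group do to the barrier? Does the bond at C8 respond differently from the bond at C4? And where does each reaction end?

What follows is electronic energy at ωB97M-V/def2-TZVP on geometries from B3LYP-D3(BJ)/def2-SVP in the gas phase, with each barrier counted from the reactant at its lowest located minimum, wherever nothing else is named. In the calculation, from the propyl member to the 3-cyanophenyl member the barrier in electronic energy above the reactant at its lowest located minimum at ωB97M-V/def2-TZVP//B3LYP-D3(BJ)/def2-SVP in the gas phase goes down by 1.2 kcal/mol, from 38.6 kcal/mol to 37.4 kcal/mol.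

Now the transition state of each member. Bond orders are Wiberg bond orders in the IAO basis and charges are IAO charges, at B3LYP-D3(BJ)/def2-SVP. The group stands next to C8, and the bond to take up next is C8-C6. How far has it come, set against C4-C6, in the propyl member? At the transition state of the propyl member, C8-C6 and C4-C6 are about equally far along. The same question goes to the member with the 3-cyanophenyl group on C5. At the transition state of the 3-cyanophenyl member, C4-C6 and C8-C6 are about equally far along. Placing the two saddle points side by side, the two members are about the same in the share of its change in bond order that C4-C6 has made, the share of its change in bond order that C8-C6 has made, the charge on C4, the charge on C8 and the charge on C6, all at the transition state. As for the position on the path, the transition state is central in both members.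

Where does the step end, with carbon monoxide gone and the ring diene in place? The reaction energy in electronic energy between the separate, relaxed molecules of the two sides at ωB97M-V/def2-TZVP//B3LYP-D3(BJ)/def2-SVP in the gas phase for the 3-cyanophenyl member, 7.5 kcal/mol, is lower than that for the propyl member, 8.9 kcal/mol.

One pair of barriers remains to be set beside the first. The barrier in electronic energy above the reactant at its lowest located minimum at B3LYP-D3(BJ)/def2-SVP in the gas phase for the propyl member, 35.7 kcal/mol, and that for the 3-cyanophenyl member, 35.0 kcal/mol, are about the same.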